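`Br[C:7]([CH:5]=[CH2:9])=[CH2:1].CC(C)OC[CH:4]=[O:6]`

The question is how high the barrier of the step below is, and how far that number differs from level to level of theory on one set of structures.

Bromine sits on C7 of `Br[C:7]([CH:5]=[CH2:9])=[CH2:1]`, the carbon that also carries the methylene end C1 and is joined to C5; C5 in turn carries the other methylene end, C9. In `CC(C)OC[CH:4]=[O:6]` the reacting pair is the aldehyde group, C4 double-bonded to O6, and C4 has a methylene neighbour that bears an oxygen with an isopropyl group on it. The product as drawn is `CC(C)OC[C@H:4]1[CH2:1][C:7](Br)=[CH:5][CH2:9][O:6]1`.

As drawn, from left to right, this step is a hetero-Diels-Alder reaction of a diene with a heterodienophile.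

Two bonds form, C1-C4 and C9-O6. C4-O6 drops to a single bond, as do C1-C7 and C5-C9, and C7-C5 rises to a double bond. Counting round from C4 through C1, C7, C5 and C9 to O6, the product holds a ring of six atoms, one of them oxygen, with the bromine still on C7.

At the saddle point the reacting atoms form a ring of six atoms, and the transition state is endo. That saddle point and the minima on both sides were optimised at B3LYP-D3(BJ)/def2-SVP, and every other level here is a single point on those structures. Two things are open. What does going to each other level do to the barrier? And what number does each level put on it?

For the energies, unless something else is named, barriers are counted from the separated molecules and given in electronic energy, in the gas phase, at B3LYP-D3(BJ)/def2-SVP.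

The first single point differs from the geometry's own level in basis set alone: from B3LYP-D3(BJ)/def2-SVP to B3LYP-D3(BJ)/def2-TZVP//B3LYP-D3(BJ)/def2-SVP the barrier, counted from the separated molecules, rises by 4.4 kcal/mol; both barriers are in electronic energy in the gas phase. The second brings another functional and another basis set: from B3LYP-D3(BJ)/def2-SVP to M06-2X/6-31G(d)//B3LYP-D3(BJ)/def2-SVP the barrier, counted from the separated molecules, rises by 2.4 kcal/mol; both barriers are in electronic energy in the gas phase. The third keeps the basis set and brings another functional: from B3LYP-D3(BJ)/def2-SVP to ωB97X-D/def2-SVP//B3LYP-D3(BJ)/def2-SVP the barrier, counted from the separated molecules, rises by 3.8 kcal/mol; both barriers are in electronic energy in the gas phase.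

Turning to the barriers themselves, one set of structures, the saddle point and the minima on both sides as optimised at B3LYP-D3(BJ)/def2-SVP, gives a barrier in electronic energy above the separated molecules in the gas phase of 14.9 kcal/mol at B3LYP-D3(BJ)/def2-SVP, 19.3 kcal/mol at B3LYP-D3(BJ)/def2-TZVP, 17.3 kcal/mol at M06-2X/6-31G(d) and 18.7 kcal/mol at ωB97X-D/def2-SVP.

The same minima also carry the energy of the whole step. For the step as drawn, the calculation has a reaction energy of -31.8 kcal/mol at B3LYP-D3(BJ)/def2-SVP in the gas phase, in electronic energy, between the separate, relaxed molecules of the two sides. The first single point gives a reaction energy of -23.3 kcal/mol at B3LYP-D3(BJ)/def2-TZVP//B3LYP-D3(BJ)/def2-SVP in the gas phase, in electronic energy, between the separate, relaxed molecules of the two sides. The second gives a reaction energy of -37.5 kcal/mol at M06-2X/6-31G(d)//B3LYP-D3(BJ)/def2-SVP in the gas phase, in electronic energy, between the separate, relaxed molecules of the two sides. The third gives a reaction energy of -37.3 kcal/mol at ωB97X-D/def2-SVP//B3LYP-D3(BJ)/def2-SVP in the gas phase, in electronic energy, between the separate, relaxed molecules of the two sides. Outside that comparison, for steps of this kind the more reliable ωB97M-V/def2-TZVP puts the reaction energy about 8 kcal/mol lower than B3LYP-D3(BJ)/def2-TZVP does, which would make it about -31 kcal/mol for this step. ωB97M-V/def2-TZVP also gives this step a barrier of 20.9 kcal/mol.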